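`CC(C)/[CH:8]=[S+:4]/[O-:7].Clc1cccc([CH:1]=[CH2:5])c1`

One position changes across this series, and only one: the group on C1 of the alkene. Four groups are tried there: 3-chlorophenyl, 2-fluorophenyl, cyclobutyl and pentafluorophenyl. What has to be known about them? The place to start is what stays the same.

Every member starts from the same sulfur partner, `CC(C)/[CH:8]=[S+:4]/[O-:7]`. In it, C8 carries the isopropyl group and a double bond to S4, and S4 carries O7. The other partner is an alkene with two reacting carbons, C1, which bears the group, and C5, a methylene end. The four alkenes are `C=Cc1cccc(Cl)c1`, `C=Cc1ccccc1F`, `C=CC1CCC1` and `C=Cc1c(F)c(F)c(F)c(F)c1F`. With its labels, the 3-chlorophenyl case runs `CC(C)/[CH:8]=[S+:4]/[O-:7].Clc1cccc([CH:1]=[CH2:5])c1>>CC(C)[C@H:8]1[S:4][O:7][C@@H:1](c2cccc(Cl)c2)[CH2:5]1`.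

Two bonds form in this reaction: C8-C5 and O7-C1. C8-S4 drops to a single bond, and C5-C1 drops to a single bond. The atoms C8, S4, O7, C1 and C5 close into a ring of five atoms, and that ring stands in all four products.

What differs, then, and where does it sit relative to the reacting atoms? The varied group is bonded directly to C1. That atom takes up O7, and C5, the other alkene carbon, takes up C8. The sulfur partner and C5 look the same from member to member, so the drawn difference lies wholly in the group on C1.

Three of the groups are benzene rings bonded to C1 through one ring carbon, and their halogens differ in kind, in number and in place. In 3-chlorophenyl, one chlorine stands two bonds away from the ring carbon attached to C1. In 2-fluorophenyl, one fluorine stands on the ring carbon next to that point of attachment. In pentafluorophenyl, fluorine stands on all five remaining ring carbons. The fourth group, cyclobutyl, is a saturated ring of four carbons and carries no halogen. As drawn, that gives two groups: three halogen-bearing benzene rings and one saturated ring.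

Does any of this show in the height of the barrier? A height needs a convention, and here energies are given in electronic energy at ωB97M-V/def2-TZVP//B3LYP-D3(BJ)/def2-SVP in the gas phase, unless something else is named, and a barrier is counted from the separated molecules.

Begin with the two rings that carry one halogen each: the barrier in electronic energy above the separated molecules at ωB97M-V/def2-TZVP//B3LYP-D3(BJ)/def2-SVP in the gas phase for the 3-chlorophenyl member, 15.3 kcal/mol, and that for the 2-fluorophenyl member, 15.4 kcal/mol, are about the same. The other two groups go side by side in the same way: the barrier in electronic energy above the separated molecules at ωB97M-V/def2-TZVP//B3LYP-D3(BJ)/def2-SVP in the gas phase for the pentafluorophenyl member, 16.4 kcal/mol, is lower than that for the cyclobutyl member, 17.7 kcal/mol. Over the whole series, the computed values cover a range of 2.4 kcal/mol between the lowest and the highest value of the barrier in electronic energy above the separated molecules at ωB97M-V/def2-TZVP//B3LYP-D3(BJ)/def2-SVP in the gas phase in the series.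

A spread on its own leaves the next question open: what else changes from member to member? Each candidate has to be examined separately, and a value for one member proves nothing, so all four values are needed each time.

Take the reaction energy. The ring closure comes out with a reaction energy of -35.9 kcal/mol in electronic energy between the separate, relaxed molecules of the two sides at ωB97M-V/def2-TZVP//B3LYP-D3(BJ)/def2-SVP in the gas phase for the 3-chlorophenyl member. Next stands a reaction energy of -36.7 kcal/mol in electronic energy between the separate, relaxed molecules of the two sides at ωB97M-V/def2-TZVP//B3LYP-D3(BJ)/def2-SVP in the gas phase for the 2-fluorophenyl member. The saturated ring gives a reaction energy of -39.0 kcal/mol in electronic energy between the separate, relaxed molecules of the two sides at ωB97M-V/def2-TZVP//B3LYP-D3(BJ)/def2-SVP in the gas phase for the cyclobutyl member. That leaves a reaction energy of -34.9 kcal/mol in electronic energy between the separate, relaxed molecules of the two sides at ωB97M-V/def2-TZVP//B3LYP-D3(BJ)/def2-SVP in the gas phase for the pentafluorophenyl member.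

A second candidate lies at the saddle point itself, and it needs one definition: by bond order is meant the Wiberg bond order in the IAO basis, at B3LYP-D3(BJ)/def2-SVP. Two bonds have to form there. How far has each of them come, and does the answer change with the group on C1?

C8-C5 stands at 46% of its change in bond order at the transition state of the 3-chlorophenyl member, and O7-C1 stands at 20% of its change in bond order. Then, C8-C5 stands at 45% of its change in bond order at the transition state of the 2-fluorophenyl member, and O7-C1 stands at 19% of its change in bond order. For the saturated ring, C8-C5 stands at 40% of its change in bond order at the transition state of the cyclobutyl member, and O7-C1 stands at 27% of its change in bond order. Then, C8-C5 stands at 47% of its change in bond order at the transition state of the pentafluorophenyl member, and O7-C1 stands at 24% of its change in bond order.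

Where does that place the saddle points on the path from the separated molecules to the ring? The transition state is early in all four members.

Distances are the remaining candidate, and they can be read for both new bonds. The optimised structures line up in rising order of the length of C8-C5 at the transition state: the pentafluorophenyl member, 2.08 Å, and the 3-chlorophenyl member, 2.10 Å, and the 2-fluorophenyl member, 2.11 Å, about the same; the cyclobutyl member, 2.18 Å. And the carbon-oxygen contact? The calculation arranges the members in rising order of the length of O7-C1 at the transition state: the cyclobutyl member, 2.30 Å; the pentafluorophenyl member, 2.37 Å; the 3-chlorophenyl member, 2.47 Å, and the 2-fluorophenyl member, 2.48 Å, about the same.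

Does the length of O7-C1 at the transition state go along with the barrier in this series?

Among the four members, in every pair that differs in both, the lower barrier in electronic energy above the separated molecules at ωB97M-V/def2-TZVP//B3LYP-D3(BJ)/def2-SVP in the gas phase goes with the longer O7-C1 distance at the transition state.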